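`Cl[C:1]#[N+:3][O-:2].CC(C)(C)/[CH:8]=[CH:4]/[N+](=O)[O-]`

Let us put the bonds on the board. Two bonds have to be made: C1-C4 forms, and O2-C8 forms. No bond is cut outright. The partners are `Cl[C:1]#[N+:3][O-:2]` and `CC(C)(C)/[CH:8]=[CH:4]/[N+](=O)[O-]`, and the ring we are heading for is `CC(C)(C)[C@H:8]1[O:2][N:3]=[C:1](Cl)[C@@H:4]1[N+](=O)[O-]`.

We read the atoms off the drawings. In the chlorine-bearing partner, C1 carries the chlorine and is drawn with a triple bond to N3. N3 has a formal positive charge, and O2, at the end of the chain, has the formal negative charge. In the alkene, C4 carries the nitro group and C8 carries the tert-butyl group. In the product, C1 is attached to C4 and O2 is attached to C8, so the three-atom unit C1, N3, O2 has closed onto the two alkene carbons and the new heterocycle has five members. As drawn, C1-N3 drops to a double bond. In the same way, C4-C8 drops to a single bond. The reacting atoms at the transition state form a ring of five atoms.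

What is open? How high is the climb? Where along the bond changes does the top of it lie? Is there a resting place between the two ring closures? And how do the two new bonds stand relative to one another at the top?

We need our conventions on the board, and we write them once. For the energies, what follows is electronic energy at B3LYP-D3(BJ)/def2-SVP in the gas phase wherever nothing else is named, with each barrier counted from the complex of the two partners. For the bonds, bond orders are Wiberg bond orders in the IAO basis.

Now we walk along the path from the reactant end. We stop on the way up and look at the two gaps that have to close, carbon to carbon on one side and oxygen to carbon on the other: 25% into the stretch of the path in which the bonds change, the electronic energy at B3LYP-D3(BJ)/def2-SVP in the gas phase stands at 10.8 kcal/mol above the complex of the two partners; C1-C4 is 2.37 Å long (bond order 0.17), O2-C8 is 2.38 Å long (0.16).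

Where is the top from here? In the calculation, the transition state lies at 32% of the stretch of the path in which the bonds change. Judged by how far the bond changes have come, the transition state is early. For the height, the path itself yields a barrier in electronic energy above the complex of the two partners at B3LYP-D3(BJ)/def2-SVP in the gas phase that comes to 11.1 kcal/mol. On the same geometries, a second functional returns a barrier in electronic energy above the complex of the two partners at ωB97M-V/def2-TZVP//B3LYP-D3(BJ)/def2-SVP in the gas phase that comes to 13.9 kcal/mol.

How do the two new bonds compare at that point? The computed bond orders say that C1-C4 and O2-C8 are about equally far along at the transition state.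

Does anything interrupt the way to the ring? As for the profile, the path runs in one stage.

What remains is the product end. We look once again at the same two contacts, now as ring bonds of the heterocycle, and at the energy that goes with them: 98% into the stretch of the path in which the bonds change, the electronic energy at B3LYP-D3(BJ)/def2-SVP in the gas phase stands at 33.4 kcal/mol below the complex of the two partners; C1-C4 is 1.55 Å long (bond order 0.95), O2-C8 is 1.63 Å long (0.82).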